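In `[H]/N=[CH:4]/[NH:3][C:6](N)=[O:7]` the nitrogen N3 carries one hydrogen and stands between two carbons. One is C4, a carbon with one hydrogen and a double bond to an imine nitrogen. The other is C6, which bears an amino group and the carbonyl oxygen O7. O7 has C6 as its only neighbour.

What has to change to reach `[H]/N=[CH:4]/[O:7]/[C:6](N)=[N:3]/[H]`? There C4 is bonded to O7. The bond C4-O7 forms and the bond N3-C4 breaks. As drawn, N3-C6 rises to a double bond and C6-O7 drops to a single bond. The hydrogen on N3 stays where it is, and so does the imine group on C4. The group around C4 thus migrates from the nitrogen to the oxygen of the same carbonyl unit.

Which atoms take part at the saddle point? They are C4, N3, C6 and O7, and at the saddle point these reacting atoms form a ring of four atoms.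

At which level were the structures found? The saddle point and the minima on both sides of it were optimised at B3LYP-D3(BJ)/def2-SVP in the gas phase. Every other level enters as a single point on those geometries. For the energies one convention applies: the level is B3LYP-D3(BJ)/def2-SVP in the gas phase and the energies are given in electronic energy, unless something else is named; a barrier is counted from the minimum at the reactant end of the path.

How high is the barrier, and how does the number differ from level to level for this saddle point? The differences come before the barriers themselves.

What does the dispersion term contribute? Here, at B3LYP-D3(BJ)/def2-SVP, in electronic energy, the D3(BJ) dispersion term moves the barrier, counted from the minimum at the reactant end of the path, by 0.3 kcal/mol, which counts as about the same.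

What does the step to the next level do? In the calculation, going from B3LYP-D3(BJ)/def2-SVP to M06-2X/def2-TZVP//B3LYP-D3(BJ)/def2-SVP, in electronic energy in the gas phase, moves the barrier, counted from the minimum at the reactant end of the path, by 1.0 kcal/mol, which counts as about the same.

And the remaining level? For this one, going from B3LYP-D3(BJ)/def2-SVP to ωB97M-V/def2-TZVP//B3LYP-D3(BJ)/def2-SVP, in electronic energy in the gas phase, lowers the barrier, counted from the minimum at the reactant end of the path, by 2.6 kcal/mol.

Now the barriers themselves, in the same order of levels. With the dispersion term left out, the migration has a barrier in electronic energy above the minimum at the reactant end of the path at B3LYP/def2-SVP//B3LYP-D3(BJ)/def2-SVP in the gas phase that comes to 62.9 kcal/mol. The single points then give a barrier in electronic energy above the minimum at the reactant end of the path at M06-2X/def2-TZVP//B3LYP-D3(BJ)/def2-SVP in the gas phase that comes to 62.2 kcal/mol. The third value is a barrier in electronic energy above the minimum at the reactant end of the path at ωB97M-V/def2-TZVP//B3LYP-D3(BJ)/def2-SVP in the gas phase that comes to 60.6 kcal/mol.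

Where does the product minimum lie relative to the reactant minimum? At the geometry's own level the computed result is a reaction energy in electronic energy between the minima at the two ends of the path at B3LYP-D3(BJ)/def2-SVP in the gas phase that comes to 26.4 kcal/mol. Next stands a reaction energy in electronic energy between the minima at the two ends of the path at B3LYP/def2-SVP//B3LYP-D3(BJ)/def2-SVP in the gas phase that comes to 26.2 kcal/mol. Then comes a reaction energy in electronic energy between the minima at the two ends of the path at M06-2X/def2-TZVP//B3LYP-D3(BJ)/def2-SVP in the gas phase that comes to 23.1 kcal/mol. The series closes with a reaction energy in electronic energy between the minima at the two ends of the path at ωB97M-V/def2-TZVP//B3LYP-D3(BJ)/def2-SVP in the gas phase that comes to 23.7 kcal/mol.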